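Which bonds have to be made and broken here? Read them off `[CH2:2]=[NH+:1][CH2-:4].COC(=O)C[C:7]#[C:8]C>>COC(=O)C[C:7]1=[C:8](C)[CH2:2][NH:1][CH2:4]1`. As drawn, from left to right, this step is a 1,3-dipolar cycloaddition of an azomethine ylide to an alkyne. C2-C8 and C4-C7 are the two new bonds on the product side. Nothing breaks outright: C2-N1 drops to a single bond and C8-C7 drops to a double bond.

The ylide `[CH2:2]=[NH+:1][CH2-:4]` is a chain of three heavy atoms with N1 in the middle. N1 carries one hydrogen and the formal plus charge, and it is doubly bonded to C2. C4 carries the formal minus charge and is singly bonded to N1. C2 and C4 are both methylene ends, with two hydrogens each, and the molecule is neutral overall.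

The alkyne `C[C:8]#[C:7]CC(=O)OC` has its triple bond between C7 and C8, and neither carbon carries a hydrogen. C8 bears a methyl group. C7 bears a methylene that links it to the methyl ester group. The new bonds pair C2 with the methyl-bearing C8, and C4 with C7, the carbon that has the ester side chain.

The product `COC(=O)C[C:7]1=[C:8](C)[CH2:2][NH:1][CH2:4]1` is a neutral five-membered ring containing one nitrogen. In it, N1 is an amine nitrogen with one hydrogen and no formal charge, and its two neighbours are the methylene carbons C2 and C4.

A reaction energy is the difference between the separate, relaxed molecules of the two sides; all energies are electronic energies in the gas phase; only the level of the energy changes: the geometries are those of B3LYP-D3(BJ)/def2-SVP. This step's reaction energy is -82.8 kcal/mol at B3LYP-D3(BJ)/def2-SVP and -87.6 kcal/mol at ωB97M-V/def2-TZVP; the shift is -4.8 kcal/mol. Among the 482 steps counted for this class, the shift has its median at -3.8 kcal/mol; -5.5 kcal/mol to -1.4 kcal/mol holds eight of ten; this step, one of those counted, lies inside that span. As to a further step of the class, take 3.8 kcal/mol off the value at B3LYP-D3(BJ)/def2-SVP, and the result estimates its reaction energy at ωB97M-V/def2-TZVP, usually to within 2.4 kcal/mol (how far the span above reaches from its median); the margin tells how well the one level can stand in for the other in this class, not how accurate either is. On this step: -82.8 kcal/mol less 3.8 kcal/mol gives -86.6 kcal/mol; the calculation at ωB97M-V/def2-TZVP has -87.6 kcal/mol, 1.0 kcal/mol away, inside the margin.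

How often such an estimate holds was counted on some computed cases of the class; for further cases it may hold less often.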